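In `N#CC[N:3]=[N+:5]=[N-:6].CS[C:9]#[CH:2]>>CS[c:9]1[n:6][n:5][n:3](CC#N)[cH:2]1`, two bonds have to be made, N3-C2 and N6-C9. As drawn, from left to right, this step is a 1,3-dipolar cycloaddition of an azide to an alkyne. The azide is a chain of three nitrogens. N3 carries the cyanomethyl group, a methylene with a cyano group on it; N5, in the middle of the chain, has the formal plus charge; N6, at its free end, has the formal minus charge. N5-N6 is drawn as a double bond in the azide. The alkyne has C2-C9 as its triple bond, with a methylthio group, a sulfur bearing a methyl, on C9 and a hydrogen on C2. New in the product is a five-membered ring of three nitrogens and two carbons, drawn with no formal charges, in which N5-N6 and C2-C9 are both ring bonds. C2 now bears N3 and keeps its hydrogen, C9 bears N6 and keeps the methylthio group, and N3 holds the cyanomethyl group on the ring. In this class two molecules meet at the saddle point; its barriers here are measured from the separated molecules, at B3LYP-D3(BJ)/def2-SVP, gas phase, on that level's own geometries and harmonic frequencies. The energy that vibrations keep at absolute zero, the zero-point energy, differs between starting point and saddle point: that difference is added to the electronic barrier. The electronic barrier of this step, 12.4 kcal/mol, becomes 13.0 kcal/mol with zero-point energy: the correction amounts to +0.6 kcal/mol. The class is counted over 177 steps: their median correction is +0.7 kcal/mol, and four in five of them fall between +0.5 kcal/mol and +0.9 kcal/mol; the step told here lies inside that range. To estimate a further step of this class, add 0.7 kcal/mol to its electronic barrier and expect to be within 0.2 kcal/mol, as for at least four in five counted steps. For this step the sum is 13.1 kcal/mol, the computed barrier 13.0 kcal/mol: a gap of 0.1 kcal/mol, inside the margin.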